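Here is the step on the board with its labels, and what we want from it is the list of bonds to be made and broken: `COC(=O)[C:7](/[CH:1]=[N:3]/C)=[N+:5]=[N-:4]>>COC(=O)[c:7]1[cH:1][n:3](C)[n:4][n:5]1`. As drawn, from left to right, this step is a ring closure of an alpha-diazoimine to a 1,2,3-triazole. One bond has to be made, N3-N4, and nothing is broken outright. Three more bonds are drawn differently on the two sides, with the triazole taken in its Kekulé form: N3-C1, C1-C7 and C7-N5.

Let us read them off slowly. On the left, C7 carries the ester group and is joined to two neighbours besides: N5 of the diazo group, and C1. C1 bears one hydrogen and a double bond to N3, and N3 carries a methyl group. The diazo group runs from C7 through N5 to N4, with the formal positive charge on N5 and the formal negative charge on N4. On the right, the formal charges are gone. The drawn product has a five-membered ring with three nitrogens and two carbons in it. Going round that ring we meet C7, C1, N3, N4 and N5, and from N5 we are back at C7. The methyl group is still on N3 and the ester group still on C7. N3-N4 closes the ring. N3-C1 and C7-N5 are drawn double on the left and C1-C7 single there; all are ring bonds on the right, as is N5-N4.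

That gives us our open questions. How high is the climb along this path? Where on the path does the saddle point lie? How does N3-N4 stand at points along the way? In how many stages do the bonds change? And what does the step give between its two ends?

Before any numbers we fix our terms. Unless something else is named, an energy here is an electronic energy at B3LYP-D3(BJ)/def2-SVP in the gas phase, and a barrier is counted from the minimum at the reactant end of the path. Likewise, by bond order is meant the Wiberg bond order in the IAO basis, by charge the IAO charge.

The atoms to watch are N3 and N4, the two ends of the new bond. 2% into the stretch of the path in which the bonds change, the electronic energy at B3LYP-D3(BJ)/def2-SVP in the gas phase stands at 5.4 kcal/mol above the minimum at the reactant end of the path; N3-N4 is 2.65 Å long (bond order 0.12).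

We move on to the top of the climb. Where is it? The transition state lies at 34% of the stretch of the path in which the bonds change, and judged by how far the bond changes have come, the transition state is early. How high does it stand? For the climb the calculation finds a 7.4 kcal/mol barrier in electronic energy above the minimum at the reactant end of the path at B3LYP-D3(BJ)/def2-SVP in the gas phase. Beside it stands a 9.6 kcal/mol barrier in electronic energy above the minimum at the reactant end of the path at ωB97M-V/def2-TZVP//B3LYP-D3(BJ)/def2-SVP in the gas phase.

In how many stages do the bonds change, then? Along the path the bonds change in one stage. And where along the stretch does N3-N4 stand in its own change? N3-N4 is half changed at 64% of the stretch of the path in which the bonds change.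

We go on along the path to a point close to the end of the stretch. Again the new bond is the one to look at. 96% into the stretch of the path in which the bonds change, the electronic energy at B3LYP-D3(BJ)/def2-SVP in the gas phase stands at 11.1 kcal/mol below the minimum at the reactant end of the path; N3-N4 is 1.46 Å long (bond order 1.11). The point at 96% of that stretch is not the path's end: its energy stands 6.3 kcal/mol above the minimum at the product end of the path. The calculation gives a reaction energy of -17.4 kcal/mol in electronic energy between the minima at the two ends of the path at B3LYP-D3(BJ)/def2-SVP in the gas phase.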